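Notes to self on the imidoyl shift in `[H]/N=[CH:6]\[N:1](O)/[C:9](N)=[N:5]/[H]`, going to `[H]/N=[CH:6]\[NH:5]/[C:9](N)=[N:1]/O`. Start with what sits where. N1 is the central nitrogen: it carries the hydroxyl group and is bonded to both carbons, C6 and C9. C6 is a carbon with one hydrogen, doubly bonded to an outside imine nitrogen. C9 bears an amino group and is drawn with a double bond to N5, which has one hydrogen. In the product C6 hangs on N5, and N1 keeps its hydroxyl group and is drawn doubly bonded to C9. As for the bookkeeping, C6-N5 forms and N1-C6 breaks. N1-C9 rises to a double bond and C9-N5 drops to a single bond. The atoms C6, N1, C9 and N5 make up a ring of four atoms at the transition state.

What would one expect from the drawing alone? The forecaster reasoned that N5 has a lone pair that could attack C6. It thought of C6 as electrophilic because of its double bond to nitrogen. The forecaster judged that the hydroxyl group should make N1 a poor donor and a good leaving nitrogen. The new bond was therefore expected to build up first, with C6 becoming somewhat tetrahedral, and the old bond was expected to let go only afterwards. No intermediate was expected, so the forecaster pictured a single transition state on a path with two distinct stages. The forecaster thought the product should be the more stable side, so that the transition state should not be late. With the four-membered arrangement it expected a position roughly midway. For the barrier the forecaster argued that a four-centre shift should be costly, but that the pairing of attacking nitrogen and accepting carbon should bring the cost down somewhat.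

Now along the path. Conventions once: what follows is electronic energy at B3LYP-D3(BJ)/def2-SVP in the gas phase wherever nothing else is named, with each barrier counted from the minimum at the reactant end of the path; and the bond orders are of Wiberg's kind, in the IAO basis.

Look at the two distances to C6 near the reactant end: at 1% of the stretch of the path in which the bonds change the electronic energy at B3LYP-D3(BJ)/def2-SVP in the gas phase is 11.2 kcal/mol above the minimum at the reactant end of the path, with C6-N5 at 2.51 Å (bond order 0.02), N1-C6 at 1.45 Å (0.95). Next thing to check is the top, where C6 sits between its two nitrogens: at 40% of that stretch the energy is 44.8 kcal/mol, with C6-N5 at 1.80 Å (bond order 0.53), N1-C6 at 1.78 Å (0.54). Location of that top: the blind forecast that the transition state would be central holds: judged by how far the bond changes have come, the transition state is central. On the sequence of the two bonds, the forecast that C6-N5 would change before N1-C6 along the path does not hold: along the path N1-C6 and C6-N5 change together. The forecast that the path would run in two stages does not hold: along the path the bonds change in one stage.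

For the height, the path's own level yields a barrier in electronic energy above the minimum at the reactant end of the path at B3LYP-D3(BJ)/def2-SVP in the gas phase that comes to 44.8 kcal/mol. A single point on the same geometry has a barrier in electronic energy above the minimum at the reactant end of the path at ωB97M-V/def2-TZVP//B3LYP-D3(BJ)/def2-SVP in the gas phase that comes to 43.7 kcal/mol. Against the first of these, the blind forecast of 32.0 kcal/mol for the barrier in electronic energy above the minimum at the reactant end of the path at B3LYP-D3(BJ)/def2-SVP in the gas phase lies 12.8 kcal/mol under the calculated value.

Last, the same two distances to C6 at the product end, where N5 is its partner: at 99% of the stretch of the path in which the bonds change the electronic energy at B3LYP-D3(BJ)/def2-SVP in the gas phase is 4.1 kcal/mol above the minimum at the reactant end of the path, with C6-N5 at 1.43 Å (bond order 1.02), N1-C6 at 2.47 Å (0.03).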